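On seeing `C1C[N:4]([CH2:3][C@H](CNS(=O)(=O)C)C1)c1c2c(ncc1Cl)[nH]c(n2)-c1cn(nc1C)C.c1cc2C(=O)[N:8]([O:9])C(=O)c2cc1>>c12ncc(c(c1nc(-c1c(C)nn(C)c1)[nH]2)[N:4]1CCC[C@H]([CH:3]1)CNS(=O)(C)=O)Cl.C1([N:8]([OH:9])C(c2ccccc12)=O)=O`, the forecaster thought that the radical at O9 would remove H3 from the ring carbon C3 next to N4. What has to be known about that carbon? The forecaster reasoned that the lone pair on N4 should stabilise a radical at C3 and weaken the C3-H3 bond. It also thought that the chloro-substituted fused pyridine ring would draw part of that lone pair away. And what of the oxyl? The forecaster judged that an electrophilic oxyl would favour a hydridic hydrogen, and that polar stabilisation of the transition state should help without being maximal.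

How strong is the bond on the receiving side? The forecaster thought the new oxygen-hydrogen bond fairly weak for its type. It reasoned that a carbon donor and an oxygen acceptor of similar bond strength should give a nearly central transition state. The forecaster pictured H3 slightly closer to O9 than to C3.

What sets the height of the barrier? The forecaster assumed that attractive contacts from the sulfonamide or the ring nitrogen-hydrogen to the imide carbonyls would hold the partners together. It expected part of that attraction to be lost at the abstraction geometry. The forecaster reasoned that lost zero-point energy in the stretching mode should lower the free barrier a little, while a tighter transition state should raise it slightly. The forecaster then guessed one value for the barrier and one length for each of C3-H3 and H3-O9.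

As drawn, the step is a hydrogen atom transfer to the phthalimide N-oxyl radical.

How long is the bond that breaks? The computation yields C3-H3 measuring 1.10 Å in the path's first minimum and a C3-H3 distance of 1.28 Å in the transition structure. The forecast of 1.29 Å for C3-H3 is 0.01 Å longer than the calculated value.

Now the bond that forms. The optimised structure shows H3-O9 at 1.35 Å at the transition state. The forecast of 1.22 Å for H3-O9 is 0.13 Å shorter than the calculated value. Next comes an H3-O9 distance of 0.99 Å at the product end of the path.

What of the bonds beside the reacting atoms? On the carbon side, the computed geometries show N4-C3 at 1.46 Å in the path's first minimum, an N4-C3 distance of 1.40 Å at the saddle point and an N4-C3 distance of 1.38 Å at the path's end. On the oxygen side, the answer is an N8-O9 distance of 1.25 Å in the path's first minimum, an N8-O9 distance of 1.33 Å at the saddle point and an N8-O9 distance of 1.37 Å at the product end of the path.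

What does all this cost in energy? The measure is gas-phase free energy (low modes treated after Grimme, 298 K, 1 atm), from the complex of the two partners. Both energies and geometries are those of a neural network potential named OrbMol v2. The potential stands in for ωB97M-V/def2-TZVPD. Each electronic energy carries a correction from a small network trained on like steps at the potential's target DFT level. This step carries a 3.2 kcal/mol reaction energy, from the first minimum to the last, the products lying together as one complex. One question remains: how high is the saddle point? The answer is a 16.2 kcal/mol barrier. The blind guess of 12.0 kcal/mol for the barrier lies 4.2 kcal/mol under the calculated value. The start is one located arrangement of the partners, in one conformer, which need not be the lowest. A hydrogen bond that is not drawn joins the former H3 to a ring nitrogen (three bonds from N4) at the end. The correction enters the electronic energy only, and the thermal terms are the potential's own.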